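`CC(C)[C:9]#[N+:2][O-:8].C[C:6]#[C:4]Br>>CC(C)[c:9]1[n:2][o:8][c:4](Br)[c:6]1C`

`Fc1cccc([C:9]#[N+:2][O-:8])c1.C[C:6]#[C:4]Br>>C[c:6]1[c:9](-c2cccc(F)c2)[n:2][o:8][c:4]1Br`

The two reactions shown share their class: either one, taken from left to right as drawn, is a 1,3-dipolar cycloaddition of a nitrile oxide to an alkyne.

One change between the two: the group on C9 is isopropyl in the isopropyl member and 3-fluorophenyl in the 3-fluorophenyl member. The reacting atoms carry the same labels in both, so the bonds get told once. Left-hand side: two molecules. One is the nitrile oxide, with C9, N2 and O8 in a row, C9 triply bonded to N2, a formal plus on N2 and a formal minus on O8. The other is the alkyne, C6 triply bonded to C4, with a methyl group on C6 and bromine on C4. Right-hand side: one uncharged molecule, a five-membered ring of C9, N2, O8, C4 and C6. Two bonds are new there: C9-C6 forms and O8-C4 forms. C9-N2 and C6-C4, triple on the left-hand side, are ring bonds on the right-hand side; the drawing has no bond gone outright. The varied group sits directly on C9, an atom whose bonds change, on both sides of each reaction. In the isopropyl member, the carbon bearing its two methyl groups is joined to C9. In the 3-fluorophenyl member, a phenyl ring carbon is joined to C9, and the fluorine stands further off, at the meta position of that ring.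

A reaction energy is, for both members, the difference between the separate, relaxed molecules of the two sides, left-hand side subtracted from right-hand side; structures are not part of the comparison: reactants and products are those of B3LYP-D3(BJ)/def2-SVP, and so are the harmonic frequencies; a difference of 1.0 kcal/mol or less is too close to call; above that, the lower reaction energy is the more negative or less positive one; what is compared throughout is the reaction energy at B3LYP-D3(BJ)/def2-SVP in the gas phase; in the free energies the temperature is 298.15 K and each molecule is an ideal gas at 1 atm; two molecules end as one in both reactions: translation and rotation are given up for vibration, a loss of entropy that the free energy counts and the electronic energy does not.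

The isopropyl member's reaction energy in electronic energy amounts to -81.5 kcal/mol, the 3-fluorophenyl member's to -80.5 kcal/mol; with a difference of 1.0 kcal/mol no lower member is named.

Taken in free energy, the reaction energy is -64.6 kcal/mol in the isopropyl member's case and -63.1 kcal/mol in the 3-fluorophenyl member's; the two differ by 1.5 kcal/mol, with the isopropyl member the lower.

The 3-fluorophenyl member's reaction energy less the isopropyl member's equals the energy of an exchange on paper, in which the 3-fluorophenyl member's reaction runs forwards and the isopropyl member's backwards.

The step from electronic energy to free energy changes the reaction energy of the isopropyl member by +16.9 kcal/mol and that of the 3-fluorophenyl member by +17.4 kcal/mol; with its sign, the difference is +1.0 kcal/mol before and +1.5 kcal/mol after the change, 0.5 kcal/mol apart.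

For this class the count runs over 245 pairs, which draw on 172 reactions: a pair's difference changes by a median of 0.7 kcal/mol, against 17.8 kcal/mol for a reaction energy alone, both as sizes; in eight pairs out of ten the change is 1.3 kcal/mol or less; 156 pairs can be ranked in electronic energy, and in free energy the ranking is unchanged in 143, reversed in none and lost, as too close, in 13; this pair was itself counted for the class.

Looking ahead to the next pair of this class, the difference in electronic energy is kept as the estimate in free energy, with 1.3 kcal/mol either way covering eight cases out of ten; the lower member stays the lower in 143 of 156 pairs that can be ranked; single reaction energies are shifted at least twice as much, 17.8 kcal/mol against 0.7 kcal/mol in the median; what is measured is the change of the kind of energy, not the error of the harmonic treatment.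

For this pair the rule is off by 0.5 kcal/mol, a miss within the 1.3 kcal/mol that covers eight pairs in ten; no ranking can be given in electronic energy; in free energy the isopropyl member is the lower.

How often such an estimate holds was counted on some computed cases of the class; for further cases it may hold less often.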